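A: The drawn structures come first: `c1(/[CH:9]=[CH:7]/C(/C(=N/Nc2ccc(cc2)S(=O)(N)=O)N2CCOCC2)=O)ccc(OC)c(c1)OC.[CH:2]1=[CH:5][CH:4]=[CH:6]C1>>c1cc(c(cc1[C@@H:9]1[C@@H:6]2[CH:4]=[CH:5][C@@H:2](C2)[C@H:7]1C(/C(=N/Nc1ccc(cc1)S(=O)(N)=O)N1CCOCC1)=O)OC)OC`. In the substrate, C9 carries the dimethoxyphenyl ring and C7 carries the ketone carbonyl. Beyond the carbonyl stands a carbon that carries the morpholine ring and a double bond to nitrogen. In the cyclopentadiene, C2 and C6 are the two ends of the diene.

B: Which bonds differ between the two sides?

A: C9-C6 and C7-C2 are the new bonds. C9-C7, C6-C4 and C5-C2 each drop to a single bond, and C4-C5 becomes double. As drawn, the step is a Diels-Alder reaction.

B: What did the forecast make of these structures?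

A: The forecaster was shown the structures, the changing bonds, the method and the questions, and no number. The forecaster reasoned that the ketone would lower the acceptor orbital of the alkene and help the reaction.

B: And the dimethoxyphenyl ring?

A: The forecaster argued that the ring would work against this. It expected the reaction to cost the conjugation between ring and alkene, and it thought that donation into the enone would reduce electrophilicity. The forecaster judged that the aryl group should raise the barrier of a simple vinyl ketone. The forecaster assumed that dispersion attraction between the large substrate and the diene would offset part of that increase.

B: What was expected of the two new bonds?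

A: The forecaster reasoned that the largest acceptor coefficient of the enone would lie on the carbon remote from the carbonyl. It thought the aryl group would moderate this preference, but it expected polarization by the ketone to prevail. It expected C9-C6 to be shorter than C7-C2 at the saddle.

B: Then to the calculation. How high is the barrier?

A: Energies are gas-phase electronic energy, counted from the separated molecules. The origin of both geometries and energies is a neural network potential named OrbMol v2. The potential aims to copy ωB97M-V/def2-TZVPD. Energies and geometries both include a correction from a small network taught on related steps at the potential's target DFT level. The calculation returns an activation barrier of 12.1 kcal/mol; the blind forecast of 13.0 kcal/mol for the barrier turned out 0.9 kcal/mol too high. The path was traced from one starting conformer.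

B: And the energy of the whole step?

A: Next comes a reaction energy of -25.7 kcal/mol between the isolated, relaxed molecules of both sides.

B: What do the bonds of the alkene and the diene look like at the transition state?

A: GFN2-xTB provided charges and Wiberg bond orders. The alkene part of the substrate shows a C9-C7 bond order of 1.39 in the transition state. The diene part shows a C6-C4 bond order of 1.43, a C4-C5 bond order of 1.40 and a C5-C2 bond order of 1.49.

B: And the two new bonds, in the same terms?

A: The optimised structure shows a C9-C6 bond order of 0.36, beside a C7-C2 bond order of 0.25.

B: Now the distances. What about the bond at C9?

A: For this bond the calculation returns a C9-C6 separation of 1.57 Å at the path's product end, against a C9-C6 distance of 2.11 Å in the transition state. The guess of 2.16 Å for C9-C6 was 0.05 Å too long.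

B: And the bond at C2?

A: Here the computed structures have C7-C2 of length 1.58 Å at the path's product end, against a C7-C2 distance of 2.32 Å in the transition state. The forecast of 2.33 Å for C7-C2 turned out 0.01 Å too long. The carbonyl group on the alkene lies away from the diene (exo), and the other approach is not told here.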